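I start with the drawing itself: `N#CC[N:5]=[N+:2]=[N-:7].Fc1cccc(C[C:1]#[CH:3])c1>>N#CC[n:5]1[n:2][n:7][cH:3][c:1]1Cc1cccc(F)c1`. N5 carries the cyanomethyl group. N2 is the middle nitrogen of the azide and N7 its free end. On the alkyne, C1 carries the fluorobenzyl group and C3 carries a hydrogen. Two bonds must form, N5-C1 and N7-C3. The product has a ring of five atoms, with the cyanomethyl group on N5 and the fluorobenzyl group on the neighbouring C1.

The step drawn here, read from left to right, is a 1,3-dipolar cycloaddition of an azide to an alkyne.

What should the substituents do? The forecaster reasoned that the triple bond would behave as an unactivated terminal alkyne. The forecaster judged that the distant fluorine would hardly matter. The forecaster expected slight help from the cyano group, since a methylene would separate it from the azide. It expected the groups on N5 and C1 to press on each other as the ring closed. The forecaster reasoned that two pi bonds would be traded for two new sigma bonds, and it expected a strong release of energy.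

Now I need a height for the climb. Here the level is ωB97M-V/def2-TZVP//B3LYP-D3(BJ)/def2-SVP in the gas phase, energies are told in electronic energy and a barrier is measured from the complex of the two partners, save where something else is named. The calculation gives a barrier of 23.9 kcal/mol in electronic energy above the complex of the two partners at ωB97M-V/def2-TZVP//B3LYP-D3(BJ)/def2-SVP in the gas phase. The blind forecast of 25.0 kcal/mol for the barrier in electronic energy above the complex of the two partners at ωB97M-V/def2-TZVP//B3LYP-D3(BJ)/def2-SVP in the gas phase proved 1.1 kcal/mol too high, which counts as a hit.

I commit to that value as my reference and change one thing at a time. I begin with the kind of energy. Next on the ladder stands a barrier of 23.9 kcal/mol in electronic energy with zero-point energy above the complex of the two partners at ωB97M-V/def2-TZVP//B3LYP-D3(BJ)/def2-SVP in the gas phase.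

The enthalpy of activation is the heat content of the saddle point minus that of the starting complex, with vibrational energy counted in. For that quantity I get a barrier of 22.9 kcal/mol in enthalpy above the complex of the two partners at ωB97M-V/def2-TZVP//B3LYP-D3(BJ)/def2-SVP in the gas phase.

Then I go to a barrier of 24.8 kcal/mol in free energy (harmonic, 1 atm) above the complex of the two partners at ωB97M-V/def2-TZVP//B3LYP-D3(BJ)/def2-SVP in the gas phase. Treating the low modes differently gives a barrier of 24.8 kcal/mol in free energy (low modes after Grimme, 1 atm) above the complex of the two partners at ωB97M-V/def2-TZVP//B3LYP-D3(BJ)/def2-SVP in the gas phase. A change of standard state gives a barrier of 24.8 kcal/mol in free energy (harmonic, 1 M) above the complex of the two partners at ωB97M-V/def2-TZVP//B3LYP-D3(BJ)/def2-SVP in the gas phase. With both changes I reach a barrier of 24.8 kcal/mol in free energy (low modes after Grimme, 1 M) above the complex of the two partners at ωB97M-V/def2-TZVP//B3LYP-D3(BJ)/def2-SVP in the gas phase.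

Now I keep the structures and swap the method. On the geometries optimised at B3LYP-D3(BJ)/def2-SVP, the saddle point's and those of the minima on both sides, the barrier in electronic energy above the complex of the two partners in the gas phase comes to 18.9 kcal/mol at B3LYP-D3(BJ)/def2-SVP, 23.9 kcal/mol at ωB97X-D/6-311+G(d,p), 22.5 kcal/mol at ωB97X-D/def2-SVP, 25.4 kcal/mol at ωB97X-D/def2-TZVP and 23.9 kcal/mol at ωB97M-V/def2-TZVP.

I set each one against the level of the geometries. First, from B3LYP-D3(BJ)/def2-SVP to ωB97X-D/def2-SVP//B3LYP-D3(BJ)/def2-SVP the barrier, counted from the complex of the two partners, rises by 3.6 kcal/mol; both barriers are in electronic energy in the gas phase. Next, from B3LYP-D3(BJ)/def2-SVP to ωB97X-D/6-311+G(d,p)//B3LYP-D3(BJ)/def2-SVP the barrier, counted from the complex of the two partners, rises by 5.0 kcal/mol; both barriers are in electronic energy in the gas phase. Then, from B3LYP-D3(BJ)/def2-SVP to ωB97X-D/def2-TZVP//B3LYP-D3(BJ)/def2-SVP the barrier, counted from the complex of the two partners, rises by 6.5 kcal/mol; both barriers are in electronic energy in the gas phase.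

Solvent comes last, and I take its four settings in turn. At B3LYP-D3(BJ)/def2-SVP, in electronic energy, a conductor-like polarizable continuum model of acetonitrile in place of the gas phase moves the barrier, counted from the complex of the two partners, by 0.6 kcal/mol: the two values count as about the same. Staying with that solvent, at B3LYP-D3(BJ)/def2-SVP, in electronic energy, the SMD (solvation model based on density) continuum model of acetonitrile in place of the gas phase moves the barrier, counted from the complex of the two partners, by 0.2 kcal/mol: the two values count as about the same. Now I switch to the second solvent, and at B3LYP-D3(BJ)/def2-SVP, in electronic energy, a conductor-like polarizable continuum model of toluene in place of the gas phase moves the barrier, counted from the complex of the two partners, by 0.3 kcal/mol: the two values count as about the same. With the other model there, at B3LYP-D3(BJ)/def2-SVP, in electronic energy, the SMD (solvation model based on density) continuum model of toluene in place of the gas phase moves the barrier, counted from the complex of the two partners, by 0.6 kcal/mol: the two values count as about the same.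

That leaves the end of the path. I note a reaction energy that comes to -68.6 kcal/mol in electronic energy between the minima at the two ends of the path at B3LYP-D3(BJ)/def2-SVP in the gas phase. I also find a reaction energy that comes to -69.4 kcal/mol in electronic energy between the minima at the two ends of the path at ωB97M-V/def2-TZVP//B3LYP-D3(BJ)/def2-SVP in the gas phase. The blind forecast of -62.0 kcal/mol for the reaction energy in electronic energy between the minima at the two ends of the path at ωB97M-V/def2-TZVP//B3LYP-D3(BJ)/def2-SVP in the gas phase proved 7.4 kcal/mol too high.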